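Which bonds have to be made and broken in `CC(C)Cc1c[c:6]2c(cc1F)[c:3]([C:4](=[O:2])[O-:1])[n:5][o:10]2>>CC(C)Cc1c[c:6]([O-:10])c([C:3]#[N:5])cc1F.[C:4](=[O:2])=[O:1]`? Reading the labels, C4-C3 breaks and N5-O10 breaks, and no bond forms between atoms that stood apart. C3 and N5 end up as the cyano group, O10 stays on C6 and carries the negative charge, and C4 leaves with O1 and O2 as carbon dioxide. The step drawn here, read from left to right, is a Kemp decarboxylation, in which a 1,2-benzisoxazole-3-carboxylate loses carbon dioxide as the N-O bond breaks, drawn as one step.

Before any number, a sceptic has to ask what the word barrier stands for. One saddle point can carry several correct numbers. Which kind of energy is meant, from which starting point is it counted, and how high is it then?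

A convention has to be fixed: energies are given in electronic energy at ωB97M-V/def2-TZVP//B3LYP-D3(BJ)/ma-def2-SVP (with p functions on hydrogen) in a conductor-like polarizable continuum model of acetonitrile and a barrier is counted from the reactant at its lowest located minimum, unless something else is named; the geometries were optimised in that medium too. On those terms the climb to the saddle point stands at a 29.5 kcal/mol barrier above the reactant at its lowest located minimum, in electronic energy at ωB97M-V/def2-TZVP//B3LYP-D3(BJ)/ma-def2-SVP (with p functions on hydrogen) in a conductor-like polarizable continuum model of acetonitrile.

Is a bare electronic energy the quantity to trust? Zero-point energy is the vibrational energy that a molecule retains even in its lowest vibrational state, and a bare electronic energy leaves it out. With that term included, the climb comes out as a 26.6 kcal/mol barrier above the reactant at its lowest located minimum, in electronic energy with zero-point energy at ωB97M-V/def2-TZVP//B3LYP-D3(BJ)/ma-def2-SVP (with p functions on hydrogen) in a conductor-like polarizable continuum model of acetonitrile. What happens once heat terms are counted as well? Enthalpy is the next kind on the way, with a 27.1 kcal/mol barrier above the reactant at its lowest located minimum, in enthalpy at ωB97M-V/def2-TZVP//B3LYP-D3(BJ)/ma-def2-SVP (with p functions on hydrogen) in a conductor-like polarizable continuum model of acetonitrile. Free energy is the next thing to ask for, and its harmonic form shows a 25.9 kcal/mol barrier above the reactant at its lowest located minimum, in free energy (harmonic, 1 atm) at ωB97M-V/def2-TZVP//B3LYP-D3(BJ)/ma-def2-SVP (with p functions on hydrogen) in a conductor-like polarizable continuum model of acetonitrile. Free energy holds a further choice, the treatment of low modes, and the calculation then arrives at a 26.1 kcal/mol barrier above the reactant at its lowest located minimum, in free energy (low modes after Grimme, 1 atm) at ωB97M-V/def2-TZVP//B3LYP-D3(BJ)/ma-def2-SVP (with p functions on hydrogen) in a conductor-like polarizable continuum model of acetonitrile. A sceptic still has to ask about the standard state. The harmonic free energy for the other state comes out as a 25.9 kcal/mol barrier above the reactant at its lowest located minimum, in free energy (harmonic, 1 M) at ωB97M-V/def2-TZVP//B3LYP-D3(BJ)/ma-def2-SVP (with p functions on hydrogen) in a conductor-like polarizable continuum model of acetonitrile. The low-mode treatment for that state brings a 26.1 kcal/mol barrier above the reactant at its lowest located minimum, in free energy (low modes after Grimme, 1 M) at ωB97M-V/def2-TZVP//B3LYP-D3(BJ)/ma-def2-SVP (with p functions on hydrogen) in a conductor-like polarizable continuum model of acetonitrile.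

That leaves the starting point. One anion stands on the left of the arrow, `CC(C)Cc1cc2onc(C(=O)[O-])c2cc1F`, with no second partner. The reactant at its lowest located minimum has served as the zero up to here. The minimum at the reactant end of the path is a starting point of its own. Counted from there, the climb comes to a 29.4 kcal/mol barrier above the minimum at the reactant end of the path, in electronic energy at ωB97M-V/def2-TZVP//B3LYP-D3(BJ)/ma-def2-SVP (with p functions on hydrogen) in a conductor-like polarizable continuum model of acetonitrile.

Where does the step lead? The path ends with a reaction energy of -23.2 kcal/mol between the minima at the two ends of the path, in electronic energy at ωB97M-V/def2-TZVP//B3LYP-D3(BJ)/ma-def2-SVP (with p functions on hydrogen) in a conductor-like polarizable continuum model of acetonitrile. It also shows a reaction energy of -22.0 kcal/mol between the minima at the two ends of the path, in electronic energy at B3LYP-D3(BJ)/ma-def2-SVP (with p functions on hydrogen) in a conductor-like polarizable continuum model of acetonitrile.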